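`C1CC1[N+:4](=[CH2:7])[O-:8].CCC[C:6]#[N:3]`

The bonds to make and to break lie among N3, C6, C7, N4 and O8 in `C1CC1[N+:4](=[CH2:7])[O-:8].CCC[C:6]#[N:3]>>CCC[C:6]1=[N:3][CH2:7][N:4](C2CC2)[O:8]1`. As drawn, from left to right, this step is a 1,3-dipolar cycloaddition of a nitrone to a nitrile. On the left stands the nitrone, whose reacting chain is C7, N4 and O8. C7 is a methylene end, carrying two hydrogens and joined to N4 by a double bond. N4 bears the formal positive charge and a cyclopropyl ring of three carbons, and O8 bears the formal negative charge. The nitrile beside it is an open chain: a propyl group stands on C6, and C6 is joined to N3 by a triple bond. On the right stands one neutral molecule with a five-membered ring of C6, N3, C7, N4 and O8. Two bonds are new: C7-N3 joins the methylene carbon to the nitrile nitrogen, and O8-C6 joins the nitrone oxygen to the nitrile carbon. C7-N4 drops to a single bond, and the triple bond N3-C6 drops to a double bond. The formal charges on N4 and O8 are gone. Both levels are run on one set of geometries, from B3LYP-D3(BJ)/def2-SVP; all energies are electronic energies in the gas phase; reaction energies are differences between the separate, relaxed molecules of the two sides. At B3LYP-D3(BJ)/def2-SVP this step's reaction energy is -26.3 kcal/mol; at B3LYP-D3(BJ)/def2-TZVP it is -19.7 kcal/mol, a shift of +6.6 kcal/mol. Among the 67 steps counted for this class, the median shift is +7.3 kcal/mol and eight of ten fall between +6.0 kcal/mol and +8.2 kcal/mol; among those counted, this step lies inside that span. Given a further step of the class, the class's rule gives that step's reaction energy at B3LYP-D3(BJ)/def2-TZVP as the one at B3LYP-D3(BJ)/def2-SVP plus 7.3 kcal/mol; 1.3 kcal/mol is the margin, as far as that span reaches from the median; what the margin covers is the shift's spread among the counted steps, not the error of either level. For this step the rule yields -26.3 kcal/mol plus 7.3 kcal/mol, that is -19.0 kcal/mol; at B3LYP-D3(BJ)/def2-TZVP the calculation gives -19.7 kcal/mol, a gap of 0.7 kcal/mol, inside the margin.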